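`C[C@:7](c1ccco1)([CH2:2][CH:1]=[CH2:4])[CH:8]=[CH2:9]`

I start with the ring. Six atoms take part: C7, C2, C1, C4, C9, C8. At the transition state they close into a six-membered ring, and its shape is a chair.

Now the structure, `C[C@:7](c1ccco1)([CH2:2][CH:1]=[CH2:4])[CH:8]=[CH2:9]`. C7 carries a methyl group, a furyl group, the allyl arm that begins at C2, and the vinyl arm that begins at C8. I walk round the ring. C4-C9 forms. C2-C7 breaks. C1-C2 rises to a double bond. C7-C8 rises to a double bond. C4-C1 drops to a single bond. C8-C9 drops to a single bond. That leaves `C/[C:7](c1ccco1)=[CH:8]/[CH2:9][CH2:4][CH:1]=[CH2:2]`. One molecule goes in and one molecule comes out.

The bonds are settled. What is open is the height. How high is the saddle point? From which minimum do I count? Which kind of energy do I mean when I say barrier?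

I fix a convention before any number: what follows is electronic energy at ωB97M-V/def2-TZVP on geometries from B3LYP-D3(BJ)/def2-SVP in the gas phase wherever nothing else is named, with each barrier counted from the reactant at its lowest located minimum.

On that footing the calculation finds a barrier in electronic energy above the reactant at its lowest located minimum at ωB97M-V/def2-TZVP//B3LYP-D3(BJ)/def2-SVP in the gas phase that comes to 37.1 kcal/mol. That is my reference.

The starting point comes into it at once. The path that leads back from the saddle point ends in a minimum of its own. Counted from there, the same saddle point has a barrier in electronic energy above the minimum at the reactant end of the path at ωB97M-V/def2-TZVP//B3LYP-D3(BJ)/def2-SVP in the gas phase that comes to 35.5 kcal/mol. I note both zeros and return to the lowest minimum.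

Now I change the kind of energy, one rung at a time. Zero-point energy is the opening rung, and with it I get a barrier in electronic energy with zero-point energy above the reactant at its lowest located minimum at ωB97M-V/def2-TZVP//B3LYP-D3(BJ)/def2-SVP in the gas phase that comes to 36.3 kcal/mol. The next rung is enthalpy: going from electronic energy to enthalpy at B3LYP-D3(BJ)/def2-SVP in the gas phase lowers the barrier, counted from the reactant at its lowest located minimum, by 1.4 kcal/mol. The computed result is a barrier in enthalpy above the reactant at its lowest located minimum at ωB97M-V/def2-TZVP//B3LYP-D3(BJ)/def2-SVP in the gas phase that comes to 35.6 kcal/mol.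

Then free energy, all vibrations harmonic. Here the step has a barrier in free energy (harmonic, 1 atm) above the reactant at its lowest located minimum at ωB97M-V/def2-TZVP//B3LYP-D3(BJ)/def2-SVP in the gas phase that comes to 37.9 kcal/mol.

What does the standard state do to a step with one molecule on each side? At the other standard state I find a barrier in free energy (harmonic, 1 M) above the reactant at its lowest located minimum at ωB97M-V/def2-TZVP//B3LYP-D3(BJ)/def2-SVP in the gas phase that comes to 37.9 kcal/mol.

The soft vibrations remain. In the treatment after Grimme, the entropy of each vibration lies between that of a harmonic oscillator and that of a free rotor, moving toward the rotor as the vibration gets softer, while zero-point energy and enthalpy stay harmonic. With this treatment in place, the saddle point shows a barrier in free energy (low modes after Grimme, 1 atm) above the reactant at its lowest located minimum at ωB97M-V/def2-TZVP//B3LYP-D3(BJ)/def2-SVP in the gas phase that comes to 37.2 kcal/mol.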